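At the reactant end of the path stands `C[C-:2]=[N+:1]=[N:6][OH:3]`. A methyl group sits on C2, which carries the formal negative charge; C2 is drawn with a double bond to N1, the atom with the formal positive charge; N1 is drawn with a double bond to N6; N6 carries the hydroxyl oxygen O3, and O3 holds H3. The product is `C/[CH:2]=[N:1]/[N:6]=[O:3]`. There the former H3 sits on C2, no atom carries a formal charge, and the chain C2, N1, N6, O3 is drawn double, single, double. The whole reaction is `C[C-:2]=[N+:1]=[N:6][OH:3]>>C/[CH:2]=[N:1]/[N:6]=[O:3]`.

Reading one structure against the other gives the changes. O3-H3 breaks. C2-H3 forms. N6-O3 rises to a double bond, and N6-N1 drops to a single bond. No atom leaves the molecule and none joins it, so the step is a shift of one hydrogen from the oxygen end of the four-atom chain to its carbon end. The two bonds to H3 are the ones to watch.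

Three questions are open. How far is H3 from C2 and from O3 at successive points of the path? Where in the stretch of bond change does the transition state lie? How high is the barrier?

Two conventions come in at this place. For the energies, the level is B3LYP-D3(BJ)/def2-SVP in the gas phase and the energies are given in electronic energy, unless something else is named; a barrier is counted from the minimum at the reactant end of the path. For the bonds, bond orders are Wiberg bond orders in the IAO basis and charges are IAO charges.

The hydrogen is then followed from the oxygen side, with attention on its distance to C2 and on the bond order that O3-H3 still holds. In the calculation, 25% into the stretch of the path in which the bonds change, the electronic energy at B3LYP-D3(BJ)/def2-SVP in the gas phase stands at 17.4 kcal/mol above the minimum at the reactant end of the path; C2-H3 is 1.94 Å long (bond order 0.10), O3-H3 is 1.00 Å long (0.77).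

What is the shape of the path, and where does the saddle point lie on it? According to the computed profile, the path runs in one stage, and the transition state comes at 58% of the stretch of the path in which the bonds change. By a second criterion, judged by how far the bond changes have come, the transition state is early.

The thing to look at next is the position of H3 beyond the saddle point, where its two distances can again be set side by side along with the energy. On that side, 72% into the stretch of the path in which the bonds change, the electronic energy at B3LYP-D3(BJ)/def2-SVP in the gas phase stands at 15.6 kcal/mol above the minimum at the reactant end of the path; C2-H3 is 1.39 Å long (bond order 0.60), O3-H3 is 1.35 Å long (0.32).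

Where does each of the two bonds to H3 pass the midpoint of its own change? For the new bond, C2-H3 reaches half of its change at 65% of the stretch of the path in which the bonds change; for the old one, O3-H3 reaches half of its change at 66% of that stretch.

There remains the height of the saddle point. The optimised path has a 21.9 kcal/mol barrier in electronic energy above the minimum at the reactant end of the path at B3LYP-D3(BJ)/def2-SVP in the gas phase. A single-point energy on the same geometries yields a 19.2 kcal/mol barrier in electronic energy above the minimum at the reactant end of the path at ωB97M-V/def2-TZVP//B3LYP-D3(BJ)/def2-SVP in the gas phase.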